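`N#CC[N:8]=[N+:6]=[N-:1].COC[CH:9]=[C:3](C)C`

Student: What happens to this ring-forming addition when the group on C9 is changed from methoxymethyl to methoxycarbonyloxy?

Tutor: Let us begin with the ring of atoms in which the bonds change. It has five members: N8, N6 and N1 come from `N#CC[N:8]=[N+:6]=[N-:1]`, and C9 and C3 come from the alkene `COC[CH:9]=[C:3](C)C`. The whole step is drawn as `N#CC[N:8]=[N+:6]=[N-:1].COC[CH:9]=[C:3](C)C>>COC[C@H:9]1[N:8](CC#N)[N:6]=[N:1][C:3]1(C)C`. Read it atom by atom. N8-C9 forms and N1-C3 forms, tying the two outer atoms of the nitrogen chain to the two alkene carbons. C9-C3 drops to a single bond, and N8-N6 drops to a single bond.

The second member starts from `COC(=O)O[CH:9]=[C:3](C)C`. Its nitrogen partner is the same, and C3 again carries two methyl groups. Only the group on C9 differs. C9 gains a bond in this step, and the change sits directly on that reacting atom. In the methoxymethyl member, C9 carries a carbon, a methylene group bearing the methoxy group. In the methoxycarbonyloxy member, C9 carries an oxygen, and that oxygen is bonded to the carbonyl carbon of the group.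

That leaves two plain questions. How high is the barrier for each member, and what does each transition state look like?

A word on the energies first: unless something else is named, an energy here is an electronic energy at ωB97M-V/def2-TZVP on geometries from B3LYP-D3(BJ)/def2-SVP in the gas phase and a barrier is counted from the separated molecules. On the barrier, going from the methoxymethyl member to the methoxycarbonyloxy member raises the barrier in electronic energy above the separated molecules at ωB97M-V/def2-TZVP//B3LYP-D3(BJ)/def2-SVP in the gas phase by 1.5 kcal/mol, from 14.7 kcal/mol to 16.2 kcal/mol.

Now to the transition states. On their place along the path, the transition state is early in both members. For the bonds, one definition is needed: by bond order is meant the Wiberg bond order in the IAO basis, at B3LYP-D3(BJ)/def2-SVP. Start with N8-C9, the new bond at the changed atom, and then take N1-C3 at the other alkene carbon. How far has each one come? The two members are about the same in the mean share of their change in bond order that the two forming bonds have made, the share of its change in bond order that N8-C9 has made and the share of its change in bond order that N1-C3 has made, all at the transition state.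

How evenly do the two new bonds change? In the calculation, the synchronicity at the transition state of the methoxycarbonyloxy member, 0.84, is smaller than that at the transition state of the methoxymethyl member, 0.93.

Each path ends in a closed ring, `COC[C@H]1N(CC#N)N=NC1(C)C` for one member and `COC(=O)O[C@@H]1N(CC#N)N=NC1(C)C` for the other. For these end points, the reaction energy in electronic energy between the separate, relaxed molecules of the two sides at ωB97M-V/def2-TZVP//B3LYP-D3(BJ)/def2-SVP in the gas phase for the methoxymethyl member, -38.0 kcal/mol, is higher than that for the methoxycarbonyloxy member, -39.6 kcal/mol.

One last pair of barriers completes the comparison: the barrier in electronic energy above the separated molecules at B3LYP-D3(BJ)/def2-SVP in the gas phase for the methoxymethyl member, 7.4 kcal/mol, is lower than that for the methoxycarbonyloxy member, 8.7 kcal/mol.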